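Three bonds are at issue in `[CH:3]#[CH:9].C[B:8](C)[Cl:7]>>C[B:8](C)/[CH:3]=[CH:9]\[Cl:7]`: C3-B8, C9-Cl7 and B8-Cl7. As drawn, from left to right, this step is a haloboration of an alkyne, boron and the halogen adding to one side over four centres. The left side holds two molecules. The alkyne `[CH:3]#[CH:9]` is ethyne, in which C3 and C9 share a triple bond and each of these carbons carries one hydrogen. Its partner `C[B:8](C)[Cl:7]` is chlorodimethylborane, whose boron atom B8 bears two methyl groups beside Cl7. The right side holds one molecule, `C[B:8](C)/[CH:3]=[CH:9]\[Cl:7]`, a chloroalkene with a dimethylboryl group on its second alkene carbon. New on this side is C3-B8, which joins boron to one carbon of the former alkyne, and C9-Cl7, which joins chlorine to the other carbon. Gone is B8-Cl7. B8 has three neighbours on either side of the arrow, with C3 in the place of Cl7. C3-C9 is a triple bond on the left and a double bond on the right. As drawn, B8 and Cl7 stand on the same side of that double bond, in a cis arrangement. A reaction energy here is the product side's energy less the reactant side's, taken between the separate, relaxed molecules of the two sides; throughout this class two molecules become one; the geometries, the harmonic frequencies and the energies all come from one level, B3LYP-D3(BJ)/def2-SVP in the gas phase; free energies are for ideal gases at 298.15 K, each species at 1 atm. This step's reaction energy: -17.4 kcal/mol in electronic energy, -4.8 kcal/mol in free energy; the correction is +12.6 kcal/mol. By itself the entropy term is +10.2 kcal/mol: of two molecules' translation and rotation only one molecule's is left in the product; beside the entropy term stands +2.4 kcal/mol of zero-point energy and thermal enthalpy. Leaving the class aside and counting all 22,021 computed steps in which two molecules become one, none larger than 28 non-hydrogen atoms, the median of the corrections is +18.1 kcal/mol and four in five fall between +16.1 kcal/mol and +19.7 kcal/mol; so a step of no known class is estimated by its electronic reaction energy plus 18.1 kcal/mol, with 2.0 kcal/mol as the margin. That count is mostly of cycloadditions, though, and a whole class of any kind can lie outside its margin, often at about 15 kcal/mol. Counting this class alone, 62 steps give a median correction of +13.7 kcal/mol, four in five between +12.6 kcal/mol and +14.6 kcal/mol; the step told here stands at the lower end of that range. The reaction energy in free energy of a further step of this class is estimated by its electronic reaction energy plus 13.7 kcal/mol, the margin being 1.1 kcal/mol, that range's farthest reach from its median; a margin here is on the correction alone, not on the reaction energy's own accuracy. Here the rule by the count of molecules yields 0.7 kcal/mol and the calculation -4.8 kcal/mol: a gap of 5.5 kcal/mol, outside that rule's margin of 2.0 kcal/mol. The class's rule, worked likewise: -17.4 kcal/mol plus 13.7 kcal/mol gives -3.7 kcal/mol, 1.1 kcal/mol from the computed -4.8 kcal/mol, inside the class's margin of 1.1 kcal/mol; here the class's rule comes nearer.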